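Start with me at the reactant end of the path, where every bond stands as drawn. You are looking at this reaction: `C[C@H:5]1[C:7](=[O:6])[CH2:2][CH:1]=[C:9]1c1ccc(Br)cc1>>C/[CH:5]=[C:9](/c1ccc(Br)cc1)[CH:1]=[CH2:2].[C-:7]#[O+:6]`. As drawn, from left to right, this step is a cheletropic loss of carbon monoxide from a cyclic ketone to a diene.

Now read the left side slowly with me. The ketone `C[C@H:5]1[C:7](=[O:6])[CH2:2][CH:1]=[C:9]1c1ccc(Br)cc1` holds a five-membered ring. Walk round that ring with your finger: C7 carries the carbonyl oxygen O6, C2 next to it is a methylene carbon, C1 and C9 share the ring's one double bond, and C5 links C9 back to C7. Two substituents hang on the ring. C5 carries a methyl group and is a stereocentre. C9 carries a bromophenyl group, with the bromine at the para position.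

Now the right side. C7 and O6 leave as carbon monoxide, `[C-]#[O+]`. The four carbons C5, C9, C1 and C2 remain as the diene `[CH2:2]=[CH:1]/[C:9](=[CH:5]\C)c1ccc(Br)cc1`, with the methyl group on C5 and the bromophenyl group on C9.

Two bonds must break: C5-C7 and C2-C7. You will notice that both are bonds to the carbonyl carbon. Most of the rest of the change lies in the carbon chain: C5-C9 rises to a double bond, C1-C2 rises to a double bond, and C9-C1 drops to a single bond. Count for yourself: one double bond in the ring on the left, two in the diene on the right. C7-O6 is drawn double on the left and triple on the right. The drawing leaves open where the transition state lies and what the barrier is, and for those you need the calculation.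

So let us walk the path. Energies are given in electronic energy at B3LYP-D3(BJ)/def2-SVP in the gas phase, unless something else is named, and a barrier is counted from the minimum at the reactant end of the path. Also, by bond order is meant the Wiberg bond order in the IAO basis, by charge the IAO charge. Put your eye on C7 and on its two bonds, C5-C7 and C2-C7. 25% into the stretch of the path in which the bonds change, the electronic energy at B3LYP-D3(BJ)/def2-SVP in the gas phase stands at 40.4 kcal/mol above the minimum at the reactant end of the path; C5-C7 is 1.69 Å long (bond order 0.83), C2-C7 is 1.96 Å long (0.70).

Where does the transition state lie? The transition state lies at 54% of the stretch of the path in which the bonds change. Judged by how far the bond changes have come, the transition state is central. And how high is the barrier? The calculation gives a 56.9 kcal/mol barrier in electronic energy above the minimum at the reactant end of the path at B3LYP-D3(BJ)/def2-SVP in the gas phase. Beside that comes a 59.5 kcal/mol barrier in electronic energy above the minimum at the reactant end of the path at ωB97M-V/def2-TZVP//B3LYP-D3(BJ)/def2-SVP in the gas phase. The path runs in one stage.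

Now go on along the path, and keep watching C7 with its bonds C5-C7 and C2-C7. 97% into the stretch of the path in which the bonds change, the electronic energy at B3LYP-D3(BJ)/def2-SVP in the gas phase stands at 42.6 kcal/mol above the minimum at the reactant end of the path; C5-C7 is 2.54 Å long (bond order 0.08), C2-C7 is 2.73 Å long (0.05). The point at 97% of that stretch is not the path's end: its energy stands 13.4 kcal/mol above the minimum at the product end of the path. Next comes a reaction energy of 29.2 kcal/mol in electronic energy between the minima at the two ends of the path at B3LYP-D3(BJ)/def2-SVP in the gas phase.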